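`C[CH3:6].N=[C:5]=[N+:4]=[CH-:8]`

Which of the bonds C6-C8, C5-H6 and C6-H6 are made and which broken in `C[CH3:6].N=[C:5]=[N+:4]=[CH-:8]>>[H]/N=[CH:5]\[N:4]=[CH:8]/[CH2:6]C`, and what barrier does the step carry?

A class here gathers steps in which the same bonds change; in this step a carbon-carbon bond forms, a carbon-hydrogen bond forms, a carbon-hydrogen bond breaks and a carbon-nitrogen double bond becomes a single bond; its fellow members are steps that start from two molecules, from a public data set, recomputed here. For the class it counts which bonds change and which of them share an atom, nothing else in the molecules; no member has more than 10 non-hydrogen atoms.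

The two molecules are ethane, `C[CH3:6]`, and an open chain of four heavy atoms, `[CH-:8]=[N+:4]=[C:5]=N`. Ethane brings C6, a carbon that bears a methyl group and three hydrogens, H6 among them. The chain runs from an unlabelled nitrogen with one hydrogen through C5 and N4 to C8, with a double bond at every link. C5 bears no hydrogen as drawn. N4 carries the formal positive charge, and C8, with its one hydrogen, carries the formal negative charge. C6-C8 forms and C5-H6 forms, while C6-H6 breaks: the two parts of ethane, C6 with its methyl group and H6, end up on the two carbons flanking N4. C5-N4 drops to a single bond. In the product, `[H]/N=[CH:5]\[N:4]=[CH:8]/[CH2:6]C`, the new C6-C8 bond makes an ethyl group on C8, C5 now bears the former H6, C6 bears two hydrogens, and neither formal charge remains.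

On geometries from B3LYP-D3(BJ)/def2-SVP throughout: electronic energies in the gas phase, with barriers from the separated molecules. From B3LYP-D3(BJ)/def2-SVP to ωB97M-V/def2-TZVP this step's barrier goes from 26.8 kcal/mol to 30.8 kcal/mol: by +4.0 kcal/mol. That move has a median of +3.1 kcal/mol in its class (78 steps computed alike) and runs from +1.0 kcal/mol to +6.3 kcal/mol in eight of ten: this step lies inside that span. The class's median move, +3.1 kcal/mol, is smaller than the allowance, so it is the allowance that counts; take the barrier at B3LYP-D3(BJ)/def2-SVP of a next step computed alike and add the median of its class; the barrier at ωB97M-V/def2-TZVP should lie within 3.2 kcal/mol of that: the sum lay that near in eight of ten or more of the steps counted. This step's own barriers, 26.8 kcal/mol at B3LYP-D3(BJ)/def2-SVP and 30.8 kcal/mol at ωB97M-V/def2-TZVP, differ by 4.0 kcal/mol; the sum with the median, 29.9 kcal/mol, is 0.9 kcal/mol off, within the allowance. This step is itself among the 78 steps counted.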